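`C/[N+:4]([CH2-:6])=[CH:3]/C.FC(F)(F)[CH:2]=[CH2:5]`

The ring in which the bonds change runs through C3, N4, C6, C5 and C2, and every one of those atoms stands in the drawing: `C/[N+:4]([CH2-:6])=[CH:3]/C.FC(F)(F)[CH:2]=[CH2:5]>>C[N:4]1[CH2:6][CH2:5][C@@H:2](C(F)(F)F)[C@@H:3]1C`. The step drawn here, read from left to right, is a 1,3-dipolar cycloaddition of an azomethine ylide to an alkene. Partner A is `[CH2-:6]/[N+:4](C)=[CH:3]\C`, which bears C3, N4 and C6, and partner B is `[CH2:5]=[CH:2]C(F)(F)F`, which bears C2 and C5.

What can be read before any calculation? C3 bears a methyl group, N4 bears a methyl group and the formal positive charge, and C6 is a methylene end with the formal negative charge. On the other molecule, C2 holds the trifluoromethyl group and C5 is a methylene end. Two bonds have to form: C3-C2 and C6-C5. C3-N4 drops to a single bond, and C2-C5 drops to a single bond. That list settles the bookkeeping and leaves the real questions open. How far apart are the new partners at the saddle point? Does either forming bond run in front? Who gives electrons, and what does the bending cost?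

The transition state in question is endo, with the trifluoromethyl group as reference. Its optimised structure has 2.56 Å for C3-C2 and 2.49 Å for C6-C5 at the transition state. Is this a true saddle point? It has a single imaginary frequency of 198i cm-1.

A distance alone says nothing about how much bond exists. The bond orders are of Wiberg's kind, in the IAO basis and the charges are IAO charges, at B3LYP-D3(BJ)/def2-SVP. The calculation finds a bond order of 0.19 for C3-C2 at the transition state and a bond order of 0.26 for C6-C5. The old framework shows a bond order of 1.36 for C3-N4, a bond order of 1.66 for C2-C5 and a bond order of 1.32 for C6-N4. How far along the path is that? The two forming bonds have made 17% of their change in bond order on average, and the saddle point is early. And the pace of the two new bonds? At the transition state, C6-C5 and C3-C2 are about equally far along.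

Which way do electrons go? Orbital energies offer one gauge: the gap from the HOMO of partner B to the LUMO of partner A at B3LYP-D3(BJ)/def2-SVP, 8.6 eV, is larger than the gap from the HOMO of partner A to the LUMO of partner B at B3LYP-D3(BJ)/def2-SVP, 3.2 eV. The charges give a direct answer: partner A has given up 0.20 e of charge at the transition state, and partner B has taken up 0.20 e of charge at the transition state.

Any talk of cost needs its terms fixed. The level is B3LYP-D3(BJ)/def2-TZVP//B3LYP-D3(BJ)/def2-SVP in the gas phase, the energies are given in electronic energy and a barrier is counted from the separated molecules, unless something else is named. For the bending of each molecule, the electronic distortion energy of partner A at B3LYP-D3(BJ)/def2-SVP in the gas phase, 5.3 kcal/mol, and that of partner B, 4.4 kcal/mol, are about the same. Set against that bending stands an electronic interaction energy of -18.9 kcal/mol between the two distorted partners at the transition state at B3LYP-D3(BJ)/def2-SVP in the gas phase.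

How high, then, is the barrier? The calculation puts it at a barrier of -4.8 kcal/mol above the separated molecules, in electronic energy at B3LYP-D3(BJ)/def2-TZVP//B3LYP-D3(BJ)/def2-SVP in the gas phase, and beside it stands a barrier of 2.0 kcal/mol above the complex of the two partners, in electronic energy at B3LYP-D3(BJ)/def2-TZVP//B3LYP-D3(BJ)/def2-SVP in the gas phase. The separated molecules first bind to a complex that lies 6.8 kcal/mol below them; the saddle point lies above that complex and below the separated molecules: hence the minus sign. Where does the step end? The closed ring comes with a reaction energy that comes to -64.0 kcal/mol between the separate, relaxed molecules of the two sides, in electronic energy at B3LYP-D3(BJ)/def2-TZVP//B3LYP-D3(BJ)/def2-SVP in the gas phase. B3LYP-D3(BJ)/def2-TZVP puts this step's reaction energy too high: on the same geometries ωB97M-V/def2-TZVP gives -76.5 kcal/mol.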